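The forecaster in this case had the drawn reaction before it, `C[Si](C)(C)[CH:5]=[N+:9]=[N-:8].[CH:3]#[CH:7]>>C[Si](C)(C)[C@@H:5]1[N:9]=[N:8][CH:7]=[CH:3]1`, together with the bonds that change, the level and the medium. Any number of the calculation stayed hidden from it. The step drawn here, read from left to right, is a 1,3-dipolar cycloaddition of a diazo compound to an alkyne. Partner A is `C[Si](C)(C)[CH:5]=[N+:9]=[N-:8]`, which bears C5, N8 and N9, and partner B is `[CH:3]#[CH:7]`, which bears C3 and C7.

Partner A is a chain of three heavy atoms, with C5 joined to N9 and N9 joined to the terminal N8. C5 bears the trimethylsilyl group, N9 carries the formal positive charge and N8 the formal negative charge. Partner B has a triple bond between C3 and C7 and carries no substituent at either carbon. Two bonds form, C5-C3 and N8-C7, while C5-N9 drops to a single bond and C3-C7 drops to a double bond. The product is `C[Si](C)(C)[C@H:5]1[CH:3]=[CH:7][N:8]=[N:9]1`, which holds a ring of five atoms. That ring contains the whole chain of partner A and both carbons of partner B, and the trimethylsilyl group stays attached to C5.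

From these structures the forecaster argued that distorting both partners toward their ring geometries would cost energy. It reasoned that partner A would also give up delocalization. It expected the gain from the two new sigma bonds to arrive mostly after the transition state. The forecaster judged that counting from the weakly bound complex would add to the barrier. For the geometry, the forecaster reasoned that the trimethylsilyl group would push partner B slightly away from C5, and that C5-C3 should not be unusually short. The forecaster expected both forming bonds to stay stretched well beyond their product lengths. The two fragments should be only modestly distorted, and the forecaster concluded that the transition state would be central. It guessed a figure for the barrier and a length for each forming bond.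

The calculation can now be taken point by point, beginning with the height of the path. Here the level is ωB97M-V/def2-TZVP//B3LYP-D3(BJ)/def2-SVP in the gas phase, energies are told in electronic energy and a barrier is measured from the complex of the two partners, save where something else is named. Along the path the bonds change in one stage, and the calculation locates a saddle point with a single imaginary frequency of 500i cm-1. A first figure for its height is a 12.9 kcal/mol barrier at B3LYP-D3(BJ)/def2-SVP in the gas phase, in electronic energy, above the separated molecules. What does it cost to bring each partner into its geometry at the saddle point, and what is returned by their contact? The 18.1 kcal/mol of electronic energy to distort partner A, the 9.0 kcal/mol of electronic energy to distort partner B and the electronic interaction energy of -14.2 kcal/mol between them add up to the barrier of 12.9 kcal/mol in electronic energy above the separated molecules at B3LYP-D3(BJ)/def2-SVP in the gas phase. The electronic distortion energy of partner B at B3LYP-D3(BJ)/def2-SVP in the gas phase, 9.0 kcal/mol, is smaller than that of partner A, 18.1 kcal/mol. The reference barrier is a 19.7 kcal/mol barrier at ωB97M-V/def2-TZVP//B3LYP-D3(BJ)/def2-SVP in the gas phase, in electronic energy, above the complex of the two partners. The blind forecast of 18.0 kcal/mol for the barrier in electronic energy above the complex of the two partners at ωB97M-V/def2-TZVP//B3LYP-D3(BJ)/def2-SVP in the gas phase was 1.7 kcal/mol too low, which counts as a hit.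

Where does the step end? The far end of the path stands at a -55.1 kcal/mol reaction energy at ωB97M-V/def2-TZVP//B3LYP-D3(BJ)/def2-SVP in the gas phase, in electronic energy, between the minima at the two ends of the path.

The frontier orbitals offer another view of the two partners. Partner A has the HOMO of partner A at -5.9 eV at B3LYP-D3(BJ)/def2-SVP and the LUMO of partner A at -1.1 eV at B3LYP-D3(BJ)/def2-SVP. Partner B has the HOMO of partner B at -8.0 eV at B3LYP-D3(BJ)/def2-SVP and the LUMO of partner B at 1.0 eV at B3LYP-D3(BJ)/def2-SVP. The gap from the HOMO of partner A to the LUMO of partner B at B3LYP-D3(BJ)/def2-SVP, 6.9 eV, and the gap from the HOMO of partner B to the LUMO of partner A at B3LYP-D3(BJ)/def2-SVP, 6.9 eV, are about the same.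

The geometry of the saddle point comes next. The optimised structure has C5-C3 at 2.22 Å at the transition state. The forecast of 2.25 Å for C5-C3 was 0.03 Å too long, which counts as a hit. The other forming bond appears as N8-C7 at 2.29 Å. The forecast of 2.40 Å for N8-C7 was 0.11 Å too long, which counts as a hit. For comparison, the closed ring has C5-C3 at 1.47 Å at the product end of the path and N8-C7 at 1.40 Å.

Lengths are one measure of progress, and electron counts are another. Charges are IAO charges and bond orders are Wiberg bond orders in the IAO basis, at B3LYP-D3(BJ)/def2-SVP. How much charge has moved between the partners by the saddle point? In the calculation, partner A has given up 0.11 e of charge at the transition state, and partner B has taken up 0.11 e of charge at the transition state. At the atom level, the charges run from C5 with a charge of -0.55 e at the reactant end of the path to C5 with a charge of -0.41 e at the transition state, and from N8 with a charge of -0.17 e at the reactant end of the path to N8 with a charge of -0.12 e at the transition state.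

How far have the bonds themselves come? The forming bonds appear as C5-C3 with a bond order of 0.33 and N8-C7 with a bond order of 0.28. Among the bonds already present stand C5-N9 with a bond order of 1.33, C3-C7 with a bond order of 2.61 and N9-N8 with a bond order of 2.26. In terms of progress, C5-C3 has covered 30% of the way to its product bond order, and N8-C7 has covered 23% of the way to its product bond order. On average the two forming bonds stand at 26% of their change in bond order, with a synchronicity of 0.87 at the transition state. The blind forecast that the transition state would be central does not hold: this is an early transition state.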